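I start from the drawing: `c1coc(/[C:8]([CH:6]=[CH2:5])=[CH:4]/[CH:1]=[CH:10]\[CH3:3])n1>>c1coc([C:8](=[CH:6]/[CH3:5])/[CH:4]=[CH:1]\[CH:10]=[CH2:3])n1`

C3 is a methyl carbon at the end of the chain, bonded to C10. C5 is the terminal methylene carbon of the vinyl group, bonded to C6. C6 sits on C8, and C8 also carries the oxazole ring. C8 is joined to C4 on the other side. I trace the line C3, C10, C1, C4, C8, C6, C5 and count seven carbons.

As drawn, from left to right, this step is a [1,7]-sigmatropic hydrogen shift.

I commit to the bonds. H3-C3 breaks and H3-C5 forms. C3-C10, C1-C4 and C8-C6 each rise to a double bond. C10-C1, C4-C8 and C6-C5 each drop to a single bond.

How high is the barrier? The forecaster reasoned that the two termini could approach each other without a large conformational penalty. The forecaster expected the oxazole ring on C8 to lower the barrier a little through conjugation with the chain. The forecaster judged that effect small for a ring away from the termini. The forecaster inferred a barrier figure from those points.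

And the reaction energy? The forecaster reasoned that the three double bonds would keep their substitution pattern. The forecaster argued that linear conjugation in the product should give slightly better delocalization than the cross-conjugated reactant, but that contrast is mistaken: both are linear trienes with the oxazole ring branching off at C8. The forecaster expected a methyl group cis to the oxazole ring to cost a little in return, but that premise is also mistaken: the product's C5 methyl is trans to the ring. The forecaster concluded that the step should release energy.

I need an energy now. Unless something else is named, an energy here is an electronic energy at ωB97M-V/def2-TZVP on geometries from B3LYP-D3(BJ)/def2-SVP in the gas phase, and a barrier is counted from the reactant at its lowest located minimum.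

The calculation gives a barrier in electronic energy above the reactant at its lowest located minimum at ωB97M-V/def2-TZVP//B3LYP-D3(BJ)/def2-SVP in the gas phase that comes to 26.8 kcal/mol.

The blind forecast of 23.0 kcal/mol for the barrier in electronic energy above the reactant at its lowest located minimum at ωB97M-V/def2-TZVP//B3LYP-D3(BJ)/def2-SVP in the gas phase was 3.8 kcal/mol too low.

Now I move the start of the count. I begin at the reactant end of the path and arrive at a barrier in electronic energy above the minimum at the reactant end of the path at ωB97M-V/def2-TZVP//B3LYP-D3(BJ)/def2-SVP in the gas phase that comes to 23.4 kcal/mol.

Next comes the level of theory. With the saddle point and the minima on both sides kept as optimised at B3LYP-D3(BJ)/def2-SVP, the barrier in electronic energy above the reactant at its lowest located minimum in the gas phase comes to 22.1 kcal/mol at B3LYP-D3(BJ)/def2-SVP, 24.5 kcal/mol at M06-2X/6-31G(d), 20.2 kcal/mol at PBE0-D3(BJ)/def2-SVP, 24.3 kcal/mol at ωB97X-D/6-311+G(d,p) and 26.8 kcal/mol at ωB97M-V/def2-TZVP.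

I take the shifts one at a time. Set against B3LYP-D3(BJ)/def2-SVP, M06-2X/6-31G(d)//B3LYP-D3(BJ)/def2-SVP raises the barrier, counted from the reactant at its lowest located minimum, by 2.4 kcal/mol, both in electronic energy in the gas phase. Set against B3LYP-D3(BJ)/def2-SVP, PBE0-D3(BJ)/def2-SVP//B3LYP-D3(BJ)/def2-SVP lowers the barrier, counted from the reactant at its lowest located minimum, by 1.9 kcal/mol, both in electronic energy in the gas phase. Set against B3LYP-D3(BJ)/def2-SVP, ωB97X-D/6-311+G(d,p)//B3LYP-D3(BJ)/def2-SVP raises the barrier, counted from the reactant at its lowest located minimum, by 2.2 kcal/mol, both in electronic energy in the gas phase.

Solvent comes last. Going from the gas phase to a conductor-like polarizable continuum model of acetonitrile at B3LYP-D3(BJ)/def2-SVP, in electronic energy, moves the barrier, counted from the reactant at its lowest located minimum, by 0.3 kcal/mol, which counts as about the same. Going from the gas phase to the SMD (solvation model based on density) continuum model of acetonitrile at B3LYP-D3(BJ)/def2-SVP, in electronic energy, moves the barrier, counted from the reactant at its lowest located minimum, by 0.2 kcal/mol, which counts as about the same. Going from the gas phase to a conductor-like polarizable continuum model of toluene at B3LYP-D3(BJ)/def2-SVP, in electronic energy, moves the barrier, counted from the reactant at its lowest located minimum, by 0.1 kcal/mol, which counts as about the same. Going from the gas phase to the SMD (solvation model based on density) continuum model of toluene at B3LYP-D3(BJ)/def2-SVP, in electronic energy, moves the barrier, counted from the reactant at its lowest located minimum, by 0.0 kcal/mol, which counts as about the same.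

Where does the step lead? The path ends with a reaction energy in electronic energy between the minima at the two ends of the path at ωB97M-V/def2-TZVP//B3LYP-D3(BJ)/def2-SVP in the gas phase that comes to 0.1 kcal/mol. The geometry's own level shows a reaction energy in electronic energy between the minima at the two ends of the path at B3LYP-D3(BJ)/def2-SVP in the gas phase that comes to 0.6 kcal/mol. The two sides come to a reaction energy in electronic energy between the separate, relaxed molecules of the two sides at ωB97M-V/def2-TZVP//B3LYP-D3(BJ)/def2-SVP in the gas phase that comes to -1.0 kcal/mol.

The blind forecast of -3.0 kcal/mol for the reaction energy in electronic energy between the separate, relaxed molecules of the two sides at ωB97M-V/def2-TZVP//B3LYP-D3(BJ)/def2-SVP in the gas phase was 2.0 kcal/mol too low, which counts as a hit.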